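The question is how high the barrier of the step `C=C[N:6]=[N+:4]=[N-:1].Fc1cccc([C:3]#[CH:5])c1>>C=C[n:6]1[n:4][n:1][cH:5][c:3]1-c1cccc(F)c1` stands, how long the two forming bonds are at its transition state, and where on the path that transition state lies.

On seeing these structures the forecaster thought that neither the vinyl group on N6 nor the fluorophenyl ring on C3 would give a strong electronic bias. As drawn, from left to right, this step is a 1,3-dipolar cycloaddition of an azide to an alkyne. Partner A is `C=C[N:6]=[N+:4]=[N-:1]`, which bears N1, N4 and N6, and partner B is `[CH:5]#[C:3]c1cccc(F)c1`, which bears C3 and C5. In the drawing, N6 carries the vinyl group, C3 carries the fluorophenyl ring and C5 is the terminal carbon with its hydrogen. The new bonds N6-C3 and N1-C5 close the ring, and N4 ends up between N6 and N1. The drawn product holds a five-membered ring with three adjacent nitrogens.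

The forecaster reasoned that the alkyne would be a poor reaction partner and that the azide would be only modestly polarised. It thought that the entropic penalty of bringing two molecules together would add to the electronic barrier. The forecaster concluded that the barrier in free energy should lie in the range typical of uncatalysed additions of this pairing. The forecaster mistook N1 for the more nucleophilic end of the azide, which is in fact the substituted nitrogen N6, and assumed that C5 would be the more open end of the alkyne, so it reasoned that N1-C5 should be the shorter forming bond at the transition state. The forecaster expected N6-C3 to be the longer one, with the aryl and vinyl groups beside it and, on the same mistaken premise, with N6 as the less reactive nitrogen. The forecaster pictured both forming bonds as still distant from their final ring lengths, and it pictured the two molecules as already bent. The forecaster judged the transition state to be central between reactants and product.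

For all that comes next, the level is ωB97M-V/def2-TZVP//B3LYP-D3(BJ)/def2-SVP in the gas phase, the energies are given in free energy (harmonic, 1 atm) and a barrier is counted from the separated molecules, unless something else is named. The path runs in one stage. The frontier orbitals of the separate molecules are the place to start. Partner A has the HOMO of partner A at -6.6 eV at B3LYP-D3(BJ)/def2-SVP and the LUMO of partner A at -1.1 eV at B3LYP-D3(BJ)/def2-SVP. Partner B has the HOMO of partner B at -6.7 eV at B3LYP-D3(BJ)/def2-SVP and the LUMO of partner B at -1.3 eV at B3LYP-D3(BJ)/def2-SVP. The gap from the HOMO of partner A to the LUMO of partner B at B3LYP-D3(BJ)/def2-SVP, 5.3 eV, is smaller than the gap from the HOMO of partner B to the LUMO of partner A at B3LYP-D3(BJ)/def2-SVP, 5.6 eV.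

The energy of the saddle point splits into what each molecule pays to bend and what the bent pair then receives from its contact. Here, the 18.9 kcal/mol of electronic energy to distort partner A, the 8.0 kcal/mol of electronic energy to distort partner B and the electronic interaction energy of -13.4 kcal/mol between them add up to the barrier of 13.5 kcal/mol in electronic energy above the separated molecules at B3LYP-D3(BJ)/def2-SVP in the gas phase. The quantity the question asks for is a barrier that comes to 32.0 kcal/mol above the separated molecules, in free energy (harmonic, 1 atm) at ωB97M-V/def2-TZVP//B3LYP-D3(BJ)/def2-SVP in the gas phase. The blind forecast of 26.0 kcal/mol for the barrier in free energy (harmonic, 1 atm) above the separated molecules at ωB97M-V/def2-TZVP//B3LYP-D3(BJ)/def2-SVP in the gas phase was 6.0 kcal/mol too low. The whole step comes with a -52.7 kcal/mol reaction energy between the separate, relaxed molecules of the two sides, in free energy (harmonic, 1 atm) at ωB97M-V/def2-TZVP//B3LYP-D3(BJ)/def2-SVP in the gas phase.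

The geometry of that saddle point comes next. The optimised structure has an N6-C3 distance of 2.27 Å at the transition state. The forecast of 2.30 Å for N6-C3 was 0.03 Å too long, which counts as a hit. On the other side of the forming ring stands an N1-C5 distance of 2.10 Å. The forecast of 2.15 Å for N1-C5 was 0.05 Å too long, which counts as a hit. For comparison, the product end of the path has an N6-C3 distance of 1.38 Å at the product end of the path and an N1-C5 distance of 1.36 Å.

Bond orders are Wiberg bond orders in the IAO basis and charges are IAO charges, at B3LYP-D3(BJ)/def2-SVP. Between the molecules, partner A has taken up 0.03 e of charge at the transition state, and partner B has given up 0.03 e of charge at the transition state. The saddle point carries N6-C3 with a bond order of 0.23 at the transition state and N1-C5 with a bond order of 0.34. Inside the two molecules the calculation has N4-N1 with a bond order of 2.11 and C3-C5 with a bond order of 2.49. As for progress along the path, N6-C3 has made 19% of its change in bond order, and N1-C5 has made 25% of its change in bond order. The two forming bonds have made 22% of their change in bond order on average. The blind forecast that the transition state would be central does not hold: the transition state is early.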